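What has to be known here, and what was on hand to know it? The forecaster could see the structures of the substrate and the methyl radical, and it was told which bonds change. It could see no number of the calculation. The step is drawn as `O([c:1]1c2C(=O)/C(=C/c3ccc(cc3)O)Cc2c[cH:7][cH:3]1)Cc1ccc([N+](=O)[O-])cc1.[CH3:8]>>c1c(ccc(c1)/C=C1/C(=O)C2=[C:1]([C@H:3]([CH3:8])[CH:7]C=C2C1)OCc1ccc(cc1)[N+]([O-])=O)O`. The labels put the methyl carbon C8 on ring carbon C3, whose ring neighbours are C7 and C1, and C1 carries the ether oxygen. The new bond is C3-C8, and C7-C3 and C3-C1 each drop to a single bond in the product as drawn. In kind, the step is an addition of a small carbon radical to a ring carbon of a six-membered aromatic ring.

How high should the barrier be, judged from structures alone? The forecaster reasoned that the addition would release a little energy but would have to pay for the aromatic character lost at C3. It reasoned that the oxygen on C1 should stabilise the new radical slightly. It thought the carbonyl should leave the ring somewhat poor in electrons, which should suit the methyl radical. It judged the nitro group and the hydroxyphenyl group too remote to matter. It reasoned that two species combining into one should bring a large entropic penalty, and that this penalty should stand on top of the electronic barrier. The forecaster expected an early transition state. Such a transition state should keep the forming C3-C8 bond long, beyond a normal single bond.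

Before any figure can be weighed, its terms have to be fixed: the measure is gas-phase free energy (298 K, 1 atm, low modes after Grimme), from the isolated molecules. The energies and structures were produced by OrbMol v2, a neural network potential.

How high, then, is the climb? The calculation arrives at a barrier that comes to 19.4 kcal/mol. The blind forecast of 15.5 kcal/mol for the barrier turned out 3.9 kcal/mol too low. The path was traced from one initial conformer.

And what does the step yield overall? The balance stands at a reaction energy of -2.8 kcal/mol between the isolated, relaxed molecules of both sides.

What of the geometry? Take the two ring bonds at C3, for which the computed structures give C7-C3 of length 1.39 Å in the path's first minimum and C3-C1 at 1.39 Å at the path's reactant end. Next come C7-C3 at 1.42 Å at the transition state and C3-C1 at 1.42 Å in the transition structure. Then come C7-C3 at 1.50 Å at the path's product end and C3-C1 at 1.50 Å at the path's end. The new bond has C3-C8 at 1.54 Å at the path's product end.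

One distance remains to be checked: how far apart do the two carbons stand at the top of the barrier? The computed structure shows C3-C8 of length 2.19 Å in the transition state. The guess of 2.29 Å for C3-C8 ended up 0.10 Å too long. The potential mimics ωB97M-V in def2-TZVPD. To agree with DFT on similar steps, the energy of the separated reactants was raised by four tenths of a kcal/mol.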